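`[cH:4]1[c:9](cc(cc1)C(=O)C)[NH:6][C:1](=[O:3])[C:7](=[O:5])[C@@H:8](c1c(nc2c(cccc2)n1)O)C(C(OC)=O)=O`

Rings first: a quinoxaline, meaning a benzene ring fused to a pyrazine ring, is bonded through a pyrazine carbon to C8, and the neighbouring pyrazine carbon carries a hydroxyl group. A second benzene ring, with an acetyl group on it, is bonded to N6 through C9. A chain links the ring systems. C8 bears a hydrogen and an unlabelled ketone that leads on to a methyl ester, and C8-C7 reaches the ketone carbon that holds O5. C7-C1 then joins that ketone to the amide carbon holding O3, and C1-N6 completes the path to the aryl ring.

`[cH:4]1[c:9](cc(cc1)C(=O)C)[NH:6][C:1](=[O:3])[C:7](=[O:5])[C@@H:8](c1c(nc2c(cccc2)n1)O)C(C(OC)=O)=O`

The moving part is C1-N6. The step is a turn around the carbon-nitrogen bond in an N-aryl amide. C9 and H6 trade places: C9 is on the side of O3 before the turn, H6 after the turn. Behind energies and structures stands a neural network potential, OrbMol v2.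

The forecast came first, with the drawing, the kind of step and a note on the starting form to go on, and no number in view. The forecaster saw the nitrogen lone pair on N6 shared between competitors: the aryl ring drew some of it away and weakened the partial double bond, while the neighbouring ketone at C7 made C1 electron-poor and tightened the bond slightly. It settled on a barrier a little below that of a simple amide, though still substantial, as the start was stabilised and the gas phase gave the polar planar form no help. In the start it placed H6 in short contact with O5 and an ortho hydrogen of the ring against O3, and it reckoned that twisting lost the resonance and this contact together and left the nitrogen pyramidal at the saddle. It dismissed the acetyl group as too remote to matter. At the end it put H6 beside O3 and the ring against the ketone at C7 and the substituent on C8, with the contact to O5 gone and the ring forced out of plane, and this placed the end clearly above the start. At the saddle it had C1-N6 losing its double-bond character and stretching.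

Now the calculation. Energies are gas-phase electronic energy, counted from the starting minimum, if nothing else is said. The climb costs a 22.1 kcal/mol barrier in electronic energy. The path started from a single starting conformer. The same saddle point carries a free energy barrier of 21.3 kcal/mol at 298 K and one atmosphere (low modes treated after Grimme) and a barrier of 16.1 kcal/mol in electronic energy for the way back. The guess for the barrier in electronic energy, 16.0 kcal/mol, ended up 6.1 kcal/mol too low. Only one of the two paths over the top was computed.

On to the end point. The step ends 6.0 kcal/mol above its start in electronic energy. The free energy of the step at 298 K comes to 5.9 kcal/mol. On end minus start in electronic energy the forecaster named 5.0 kcal/mol, which is 1.0 kcal/mol too low.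

Then the geometry. C1-N6 is 1.35 Å before the turn, 1.42 Å in the transition state and 1.35 Å after the turn. The guess for the axis at the transition state, 1.43 Å, turned out 0.01 Å too long. The angle sum at N6 goes from 360° before the turn to about 345° at the saddle and to 360° after the turn. H6···O5 runs from 2.2 Å before the turn to 3.4 Å at the transition state and to 3.8 Å after the turn. The torsion angle O3-C1-N6-H6 reads 68° in the transition state, against about 180° before the turn and about 5° after the turn. At the saddle point the torsion angle O3-C1-N6-C9 comes to -66°; it is about 0° before the turn and about -170° after the turn. At the transition state C9 and H6 straddle the carbonyl plane and lean toward O3. The group joined through N6-C9 turns as well. The tilt about N6-C9, counted from flat, reads about 35° in the transition structure, against about 10° before the turn and about 50° after the turn. At the saddle point the departure from flat about C7-C1 comes to about 10°; it is about 5° before the turn and about 35° after the turn. OrbMol v2 was trained to match ωB97M-V in def2-TZVPD.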